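As drawn in `COC(=O)[N-:1]/[N+:9](C)=[N:5]/C.C1C[CH:6]=[CH:4]O1>>COC(=O)[N:1]1[N:9](C)[N:5](C)[C@@H:4]2OCC[C@H:6]12`, a methoxycarbonyl group sits on N1, one methyl group sits on N9 and another on N5, while C4 of the alkene carries the ring oxygen and one hydrogen, and C6 carries a ring methylene group and one hydrogen. As drawn, from left to right, this step is a 1,3-dipolar cycloaddition of an azimine to an alkene.

What is each molecule? The azimine is an open chain of three nitrogens, N1, N9 and N5. N1 bears the formal negative charge and N9 the formal positive charge, and N5 is joined to N9 by a double bond. The alkene is a ring of five atoms, one oxygen and four carbons, with its double bond between C4 and C6.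

Which atoms meet, and which bonds change? The two ends of the nitrogen chain meet the two alkene carbons: N5 meets C4, and N1 meets C6. N5-C4 forms. N1-C6 forms. Two bonds form and none breaks. N5-N9 drops to a single bond, and C4-C6 drops to a single bond.

What shape do the reacting atoms take at the saddle point? They form a ring of five atoms, and the transition state is exo.

What is new in the product? A five-membered ring of three nitrogens and two carbons now stands fused to the oxygen ring, and the two rings share C4-C6. N1 bears the methoxycarbonyl group, N9 and C6. C4 bears the ring oxygen, N5, C6 and its hydrogen. The formal charges on N1 and N9 are gone.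

Barriers from the separated molecules, in electronic energy, in the gas phase, on geometries optimised at B3LYP-D3(BJ)/def2-SVP. +6.4 kcal/mol: by so much this step's barrier moves from B3LYP-D3(BJ)/def2-SVP, 2.5 kcal/mol, to B3LYP-D3(BJ)/def2-TZVP, 8.9 kcal/mol. Over 154 steps of the class, computed alike, that change has a median of +6.4 kcal/mol; its middle eight tenths run from +4.5 kcal/mol to +7.8 kcal/mol: this step lies inside that span. For a next step of this class computed alike: add the class's median to the barrier at B3LYP-D3(BJ)/def2-SVP and allow for 1.9 kcal/mol: so near the sum came to the barrier at B3LYP-D3(BJ)/def2-TZVP in eight of ten or more of these steps. On this step itself 2.5 kcal/mol with the median added gives 8.9 kcal/mol, 0.0 kcal/mol from the 8.9 kcal/mol at B3LYP-D3(BJ)/def2-TZVP: within that allowance.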